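I begin with the drawing: `COc1c(cc(Cc2c(N)nc(nc2)N)cc1OC)C#CC[CH2:6].[CH:5](=[CH2:7])C#N>>c1(c(OC)c(cc(Cc2cnc(nc2N)N)c1)OC)C#CC[CH2:6][CH2:7][CH:5]C#N`. I read the substrate. C6 is a methylene end that carries an unpaired electron. Its neighbour is another methylene carbon, and then comes the alkyne. The alkyne sits on a benzene ring with two methoxy groups. That ring also carries, through a methylene link, a pyrimidine ring with two amino groups. Now the acrylonitrile. C5 bears the cyano group. C7 is the methylene end of the double bond, with only hydrogens and C5 on it.

The step is an addition of a carbon radical to an alkene that carries an acceptor group.

I compare the two sides. In the product, C6 is bonded to C7, so C6-C7 forms. C7-C5 turns into a single bond. The unpaired electron sits on C5, right beside the cyano group. No bond breaks as drawn.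

I have two questions about the saddle point. How long is the forming bond there? How far has the double bond stretched? The forming bond shows C6-C7 measuring 2.36 Å at the transition state, and the double bond shows C7-C5 measuring 1.35 Å at the transition state. I need the other two pictures for scale. The alkene carbons show C7-C5 at 1.33 Å at the reactant end. The new bond shows a C6-C7 separation of 1.54 Å at the end of the path, beside C7-C5 at 1.49 Å at the product end of the path.

Now the energies: counting starts at the two partners' complex, with gas-phase free energy (low modes treated after Grimme, at 298 K and 1 atm). Structures and energies come from OrbMol v2, which is a neural network potential.

How high is the climb? This step has a 6.5 kcal/mol barrier. And where does it finish? The calculation assigns it a -26.6 kcal/mol reaction energy, between the path's two minima. A single conformer and arrangement of the partners was followed, and a lower one is not ruled out. The potential imitates ωB97M-V/def2-TZVPD.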